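What can be read off the drawing before any number is asked for? The first reactant, `OCN=[C:2]=[O:7]`, carries C2 between a nitrogen and the terminal oxygen O7, with a double bond drawn to each. The nitrogen bears a methylene group, and that carbon bears a hydroxyl group. C2 and O7 have no other neighbours. The second reactant, `[H][H]`, is dihydrogen. In the product, `OC/N=[CH:2]/[OH:7]`, Ha sits on C2 and Hb on O7. So C2-Ha forms, O7-Hb forms and Hb-Ha breaks, while C2-O7 drops to a single bond. The reacting atoms form a ring of four atoms at the transition state.

What would one guess from this alone? The forecaster reasoned that a four-membered ring offers poor overlap. It reasoned that Hb-Ha would have to be strongly polarised, hydride-like at Ha and proton-like at Hb, before the new bonds could repay anything. The barrier was therefore expected to be very high. The forecaster thought that bending the cumulated unit at C2 would add to the cost, while an electrophilic C2 should ease it. The hydroxymethyl group was expected to matter little, being remote. For the geometry, the forecaster assumed a markedly stretched Hb-Ha and an O7-Hb contact well beyond its product length. The forecaster inferred bond orders from these stretches and expected the breaking of Hb-Ha to be further along than the forming of O7-Hb.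

The RGD1 data set gives the saddle point and the energies: electronic energies at B3LYP-D3/TZVP in the gas phase, each side as the set optimised it, each molecule on its own. Ours, on the set's geometries, are the bond orders (Wiberg, IAO basis) and the IAO charges, at B3LYP-D3(BJ)/def2-SVP. The set assigned the saddle point to this reaction with a trained classifier, and it reports no path followed from it at a DFT level.

How long are the three contacts in the ring? The optimised saddle point has C2-Ha at 1.49 Å and O7-Hb at 1.30 Å and Hb-Ha at 1.05 Å at the transition state. For the breaking bond, the forecast of 1.03 Å for Hb-Ha is 0.02 Å shorter than the calculated value and counts as a hit. The forecast of 1.33 Å for O7-Hb is 0.03 Å longer than the calculated value and counts as a hit.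

Lengths alone do not say how much bonding is there, and bond orders have to be asked. The analysis finds Hb-Ha with a bond order of 0.32 and C2-Ha with a bond order of 0.36. Beside them stands O7-Hb with a bond order of 0.29, and the carbonyl end shows C2-O7 with a bond order of 1.37.

How far has each bond come as a share of its own change? Hb-Ha stands at 68% of its change in bond order, and C2-Ha stands at 39% of its change in bond order. Concerning the dihydrogen bond and the bond to oxygen: the forecast that Hb-Ha would be further along than O7-Hb at the transition state holds: at the transition state, O7-Hb is less advanced than Hb-Ha; by the shares of their change, 68% for Hb-Ha and 34% for O7-Hb. Where does that place the saddle point between the two sides? The three forming and breaking bonds have made 47% of their change in bond order on average, and the transition state is central.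

How high is the climb? The calculation gives a barrier of 67.9 kcal/mol above the separate reactants. On this height, the blind forecast of 78.0 kcal/mol for the barrier lies 10.1 kcal/mol over the calculated value. How do the two sides compare? The data set's energies yield a -7.7 kcal/mol reaction energy. The way back from the product meets a reverse barrier of 75.6 kcal/mol above the product.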